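`C[N+:3](C)([O-:9])[C:1]1(CC#N)CC[CH2:8]1`

Note to self, start from the drawing. C1 sits in a cyclobutane ring and carries no hydrogen: its two groups outside the ring are a cyanomethyl group and N3, the nitrogen of an amine oxide. N3 also bears two methyl groups and O9, with a formal positive charge on N3 and a formal negative charge on O9. Next to C1 in the ring stands C8, a methylene carbon, and H8 is one of its two hydrogens. Two further methylene carbons complete the ring. The whole step, labelled: `C[N+:3](C)([O-:9])[C:1]1(CC#N)CC[CH2:8]1>>C[N:3](C)[OH:9].N#CC[C:1]1=[CH:8]CC1`. The step drawn here, read from left to right, is a Cope elimination. One molecule gives two here. Three drawn bonds change: H8-O9 forms, H8-C8 breaks and C1-N3 breaks, so O9 takes its hydrogen from the ring carbon next to the one that loses its nitrogen. One product is dimethylhydroxylamine, `C[N:3](C)[OH:9]`: O9 now bears the former H8, and neither N3 nor O9 has a formal charge. The other product is `N#CC[C:1]1=[CH:8]CC1`, a cyclobutene: C1-C8 rises to a double bond, C1 bears the cyanomethyl group and C8 one hydrogen. Measured from the reactant at its lowest located minimum, the two barriers share one level, B3LYP-D3(BJ)/def2-SVP, which also gave geometries and harmonic frequencies; the gas counts as ideal, 1 atm, 298.15 K; in this class one molecule passes through the saddle point. The Gibbs free energy of activation is the electronic barrier plus the changes in zero-point energy and thermal enthalpy, plus the entropy term, which is minus the temperature times the change in entropy. This step's barrier: 21.0 kcal/mol in electronic energy, 16.3 kcal/mol in free energy; the correction is -4.7 kcal/mol. One molecule keeps its translation and nearly all its rotation: the entropy term alone comes to -0.5 kcal/mol. The class is counted over 86 steps: their median correction is -4.5 kcal/mol, and four in five of them fall between -5.5 kcal/mol and -3.5 kcal/mol; the step told here lies inside that range. On a further step of the class take 4.5 kcal/mol off the electronic barrier and keep a margin of 1.0 kcal/mol: that held in at least four of five counted steps. Here: 16.5 kcal/mol with the median correction, 16.3 kcal/mol by the calculation: 0.2 kcal/mol apart, inside the margin. On the same geometries the more reliable ωB97M-V/def2-TZVP gives this step an electronic barrier of 30.8 kcal/mol.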